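Notes to self on the carbamoyl shift in `CN(N=O)OC(N)=O`. What the forecaster could see: the two drawn structures, the list of bonds that change, and the level and medium that were asked for. What it could not see: any energy, any length, any bond order from the calculation.

The drawing first. The labelled reaction is `CN([N:3]=[O:1])[O:9][C:8](N)=O>>CN([N+:3](=[O:1])[C:8](N)=O)[O-:9]`. In the reactant the carbamoyl carbon C8 hangs on O9, and O9 sits on the methyl-bearing nitrogen, which also carries the nitroso group with N3 and O1. On going to `CN([O-:9])[N+:3](=[O:1])[C:8](N)=O`, C8-N3 forms and C8-O9 breaks. The bond from O9 to the methyl-bearing nitrogen stays as drawn. In the product N3 has a formal positive charge and O9 a formal negative one. The reacting atoms form a ring of four atoms at the saddle point: C8, O9, the methyl-bearing nitrogen and N3.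

Now the forecast, retold briefly. The forecaster reasoned that moving an acyl-type group through a tight cyclic arrangement should be costly. It mistakenly thought the lone pair on N3 to be shared toward O1, so that N3 would be only a moderate nucleophile, though the pair shared in that way is really the methyl-bearing nitrogen's. It reasoned that the amino group on C8 should make the carbonyl carbon a poorer target, which would push the barrier up further. The forecaster judged O9 to be a reasonable leaving group, on the mistaken ground that the charge left on it could be shared with the neighbouring nitrogen, when that charge is really shared chiefly with O1. It also expected the charge-separated product to lie above the reactant, because nothing would solvate the charges in the medium asked for. From all that the forecaster concluded that both changing bonds should be caught mid-change at the saddle point, with the new bond noticeably shortened and the old one noticeably stretched. It guessed the breaking distance to be the slightly shorter of the two, and it expected a central transition state along the migration coordinate.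

Then the calculation, geometry before energy. On the path itself, the path has a single stage. The saddle point carries a single imaginary frequency of 343i cm-1. For the new bond the optimised saddle point has C8-N3 at 1.92 Å at the transition state, on its way to C8-N3 at 1.56 Å at the product end of the path. On this distance: the blind forecast of 1.92 Å for C8-N3 at the transition state is exactly the calculated value and counts as a hit. The old bond starts with C8-O9 at 1.40 Å at the reactant end of the path and the saddle point has C8-O9 at 1.94 Å at the transition state. The forecast of 1.86 Å for C8-O9 is 0.08 Å shorter than the calculated value and counts as a hit.

How far have the bonds come? A convention is needed here: charges are IAO charges and bond orders are Wiberg bond orders in the IAO basis, at B3LYP-D3(BJ)/def2-SVP. At the saddle point I note a C8-N3 bond order of 0.37 at the transition state and a C8-O9 bond order of 0.33. The nitroso bond, drawn double on both sides, shows an N3-O1 bond order of 1.48. In terms of progress, C8-N3 stands at 48% of its change in bond order, and C8-O9 stands at 64% of its change in bond order. Averaged, the two forming and breaking bonds have made 56% of their change in bond order on average. As to where that puts the saddle point, the blind forecast that the transition state would be central holds: the saddle point is central.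

Charges, for my own picture of the leaving oxygen: the calculation has -0.28 e on O9 at the reactant end of the path and -0.47 e on O9 at the transition state. For the migrating carbon the pair is 0.58 e on C8 at the reactant end of the path and 0.52 e on C8 at the transition state.

Last, the energies. Convention for these: the level is ωB97M-V/def2-TZVP//B3LYP-D3(BJ)/def2-SVP in the gas phase and the energies are given in electronic energy, unless something else is named; a barrier is counted from the minimum at the reactant end of the path. Between the two ends the computed result is a reaction energy of 23.1 kcal/mol in electronic energy between the minima at the two ends of the path at ωB97M-V/def2-TZVP//B3LYP-D3(BJ)/def2-SVP in the gas phase. The climb to the saddle point comes out as a barrier in electronic energy above the minimum at the reactant end of the path at ωB97M-V/def2-TZVP//B3LYP-D3(BJ)/def2-SVP in the gas phase that comes to 41.4 kcal/mol. For the height of the barrier, the blind forecast of 38.0 kcal/mol for the barrier in electronic energy above the minimum at the reactant end of the path at ωB97M-V/def2-TZVP//B3LYP-D3(BJ)/def2-SVP in the gas phase lies 3.4 kcal/mol under the calculated value.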